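Notes to self on what "the barrier" means for this cycloaddition, `C/[N+:9]([CH2-:7])=[CH:1]\C#N.COC(=O)[CH:4]=[CH2:3]>>COC(=O)[C@@H:4]1[C@H:1](C#N)[N:9](C)[CH2:7][CH2:3]1`.

Start with the groups on the reacting atoms. In `C/[N+:9]([CH2-:7])=[CH:1]\C#N`, C1 carries a cyano group and a hydrogen, C7 is a bare methylene end with the formal negative charge, and N9 between them holds a methyl group and the formal positive charge. In `COC(=O)[CH:4]=[CH2:3]`, C4 carries the methyl ester group and C3 is the unsubstituted methylene end. The product `COC(=O)[C@@H:4]1[C@H:1](C#N)[N:9](C)[CH2:7][CH2:3]1` has a five-membered ring with the cyano and ester groups on neighbouring carbons. Two bonds form: C1-C4 is a new bond, and C7-C3 is a new bond. C4-C3 drops to a single bond, and so does C1-N9. The transition state is the endo one, with the acrylate s-cis.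

Questions to keep apart. How high is the saddle point? Counted from where? And how does the answer move with the level and the medium?

Convention first: what follows is electronic energy at ωB97M-V/def2-TZVP on geometries from B3LYP-D3(BJ)/def2-SVP in the gas phase wherever nothing else is named, with each barrier counted from the separated molecules. On that footing the saddle point has a -5.8 kcal/mol barrier in electronic energy above the separated molecules at ωB97M-V/def2-TZVP//B3LYP-D3(BJ)/def2-SVP in the gas phase. A negative sign here says only where the zero was put. The two partners form a complex on the way in, and from that minimum the same saddle point shows a 3.5 kcal/mol barrier in electronic energy above the complex of the two partners at ωB97M-V/def2-TZVP//B3LYP-D3(BJ)/def2-SVP in the gas phase.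

How far apart are the two zeros at the geometry's own level? There, counted from the complex of the two partners the barrier in electronic energy at B3LYP-D3(BJ)/def2-SVP in the gas phase is 12.7 kcal/mol higher than counted from the separated molecules. One caution: in a basis of this size each partner borrows the other's basis functions once the two are close, which lowers the complex and the transition state by a few kcal/mol against the separated molecules (basis-set superposition).

Next, the same geometries at other levels: with the saddle point and the minima on both sides kept as optimised at B3LYP-D3(BJ)/def2-SVP, the barrier in electronic energy above the separated molecules in the gas phase comes to -10.6 kcal/mol at B3LYP-D3(BJ)/def2-SVP, -5.7 kcal/mol at M06-2X/def2-TZVP, -4.4 kcal/mol at ωB97X-D/def2-TZVP and -5.8 kcal/mol at ωB97M-V/def2-TZVP. As shifts, in electronic energy in the gas phase, the change from B3LYP-D3(BJ)/def2-SVP to M06-2X/def2-TZVP//B3LYP-D3(BJ)/def2-SVP raises the barrier, counted from the separated molecules, by 4.9 kcal/mol. Likewise, in electronic energy in the gas phase, the change from B3LYP-D3(BJ)/def2-SVP to ωB97X-D/def2-TZVP//B3LYP-D3(BJ)/def2-SVP raises the barrier, counted from the separated molecules, by 6.2 kcal/mol.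

Finally the medium. What does a continuum do to the number? For the first one, going from the gas phase to a conductor-like polarizable continuum model of toluene at B3LYP-D3(BJ)/def2-SVP, in electronic energy, raises the barrier, counted from the separated molecules, by 1.7 kcal/mol. For the other, going from the gas phase to a conductor-like polarizable continuum model of acetonitrile at B3LYP-D3(BJ)/def2-SVP, in electronic energy, raises the barrier, counted from the separated molecules, by 3.1 kcal/mol.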